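`C[c:3]1[n:8][n:2][n:6](-c2ccc(-c3ccccc3)cc2)[n:9]1`

A methyl group sits on C3 and a biphenylyl group sits on N6 in the labelled step `C[c:3]1[n:8][n:2][n:6](-c2ccc(-c3ccccc3)cc2)[n:9]1>>C[C:3]#[N+:9][N-:6]c1ccc(-c2ccccc2)cc1.[N:8]#[N:2]`.

The step drawn here, read from left to right, is a loss of dinitrogen from a 2-substituted tetrazole to a nitrile imine.

What is the molecule on the left? It is `C[c:3]1[n:8][n:2][n:6](-c2ccc(-c3ccccc3)cc2)[n:9]1`, drawn neutral and without formal charges. Its heterocycle is a five-membered ring of one carbon and four nitrogens. Read round the ring, the atoms run C3, N8, N2, N6, N9, and N9 closes back onto C3. The biphenylyl group is two benzene rings joined by one carbon-carbon bond, and N6 is bonded to the ring carbon para to that link.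

What stands on the right? There are two separate molecules. One is `[N:8]#[N:2]`, dinitrogen, built from N8 and N2. The other is `C[C:3]#[N+:9][N-:6]c1ccc(-c2ccccc2)cc1`, the nitrile imine, whose reacting atoms form an open chain from C3 through N9 to N6. In that chain N9 bears a formal positive charge and N6 bears a formal negative charge, and the molecule as a whole is neutral.

Which bonds are gone? Two bonds break: C3-N8 and N6-N2. These are the two ring bonds that tie the pair N8 and N2 to the rest of the ring.

Which bonds are new? No pair of atoms is newly joined. On the product side, C3-N9 is drawn as a triple bond, and N2-N8 is drawn as a triple bond as well.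

One set of geometries, optimised at B3LYP-D3(BJ)/def2-SVP, serves both levels; the energies are electronic, in the gas phase; each reaction energy is taken between the separate, relaxed molecules of the two sides. This step's reaction energy reads 17.9 kcal/mol at B3LYP/def2-SVP and 21.7 kcal/mol at B3LYP-D3(BJ)/def2-SVP; the shift is +3.8 kcal/mol. Within the class, over 274 counted steps, shifts run from +2.9 kcal/mol to +4.3 kcal/mol in eight cases of ten, with a median of +3.6 kcal/mol; among those counted, this step lies inside that span. With a further step of this class in hand, the reaction energy at B3LYP-D3(BJ)/def2-SVP is estimated as the one at B3LYP/def2-SVP plus 3.6 kcal/mol, give or take 0.7 kcal/mol (how far the span above reaches from its median); what the margin covers is the shift's spread among the counted steps, not the error of either level. For this step the rule yields 17.9 kcal/mol plus 3.6 kcal/mol, that is 21.5 kcal/mol; the value computed at B3LYP-D3(BJ)/def2-SVP is 21.7 kcal/mol, 0.2 kcal/mol away, inside the margin.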